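Two bonds have to be dealt with in `CC(C)[S:6][O:1][CH2:7][C:9]#[C:4]CC#N>>CC(C)[S@:6](=[O:1])[C:4](CC#N)=[C:9]=[CH2:7]`: C4-S6 has to be made and C7-O1 has to be broken.

As drawn, from left to right, this step is a [2,3]-sigmatropic rearrangement of a propargylic sulfenate to an allenyl sulfoxide.

The reactant is an open chain. S6 bears an isopropyl group and is singly bonded to O1, and O1 is joined to the methylene carbon C7. C7 is attached to C9, one end of the alkyne, and C4, the other end, bears a cyanomethyl group. At the saddle point the reacting atoms S6, O1, C7, C9 and C4 form a ring of five atoms.

In the product, the new C4-S6 bond puts sulfur on the carbon that bears the cyanomethyl group, and O1 is attached to sulfur alone. O1-S6 rises to a double bond. C9-C7 rises to a double bond as well, and the C4-C9 triple bond becomes a double bond, which gives an allene with C9 in the middle and a terminal methylene at C7. S6 is drawn as a stereocentre with a defined configuration, bearing O1, C4 and the isopropyl group.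

Gas phase, electronic energies, barriers from the reactant at its lowest located minimum; the geometries come from B3LYP-D3(BJ)/def2-SVP.

-2.1 kcal/mol: by so much this step's barrier moves from B3LYP-D3(BJ)/def2-SVP, 18.8 kcal/mol, to ωB97M-V/def2-TZVP, 16.7 kcal/mol.

In its class the 138 steps computed alike have a median move of +1.5 kcal/mol; between -0.5 kcal/mol and +4.0 kcal/mol fall eight of ten moves: this step lies under the lower end of that span.

The class's median move, +1.5 kcal/mol, is smaller than the allowance, so it is the allowance that counts; what carries over to a next step computed alike is the barrier at B3LYP-D3(BJ)/def2-SVP plus the class's median, with an allowance of 2.5 kcal/mol, as an estimate of the barrier at ωB97M-V/def2-TZVP: of the steps counted, eight of ten or more bear that out.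

Taken as it is, this step's barrier at B3LYP-D3(BJ)/def2-SVP misses the one at ωB97M-V/def2-TZVP by 2.1 kcal/mol; the sum comes to 20.3 kcal/mol with the median, 3.6 kcal/mol away: outside the allowance; for this one step adding the median widens the miss.

The 138 steps counted do not include this step.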